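`O=c1o[cH:2][cH:8][cH:6][cH:7]1.[CH:4]#[CH:3]>>O=C1O[C@H:2]2[CH:8]=[CH:6][C@@H:7]1[CH:4]=[CH:3]2`

`O=c1o[cH:2][cH:8][cH:6][cH:7]1.COB(OC)[C:3]#[CH:4]>>COB(OC)[C:3]1=[CH:4][C@@H:7]2C(=O)O[C@H:2]1[CH:8]=[CH:6]2`

The two reactions shown share their class: either one, taken from left to right as drawn, is a Diels-Alder reaction of a 2-pyrone with an alkyne.

The hydrogen member and the dimethoxyboryl member start from the same pyrone, and the same atoms react in each: C2, C8, C6 and C7 of the pyrone ring, C3 and C4 of the alkyne. On the left-hand side of the hydrogen member stand the pyrone and acetylene. On the left-hand side of the dimethoxyboryl member stand the pyrone and an alkyne with the dimethoxyboryl group on C3 and a hydrogen on C4. Each right-hand side is one bicyclic molecule. It has two bonds that the left-hand side lacks: C7-C4 and C2-C3. These close a new ring of carbon atoms, and the carbonyl carbon and ring oxygen of the pyrone now form a bridge between C7 and C2. No bond is gone outright. C8-C2 and C7-C6 drop to single bonds, C6-C8 rises to a double bond, and C4-C3 is a triple bond on the left and a double bond on the right. The one changed group stands on C3: hydrogen in the hydrogen member, dimethoxyboryl in the dimethoxyboryl member. It sits there on both sides, directly on an atom whose bonds change.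

Two reaction energies within 1.0 kcal/mol of each other are too close to call; otherwise the more negative one is named as the lower; neither the level nor the medium changes: each number is a reaction energy at B3LYP-D3(BJ)/def2-SVP in the gas phase; the four numbers rest on the structures optimised at B3LYP-D3(BJ)/def2-SVP, on which the harmonic frequencies are computed at the same level; for both members the reaction energy is taken between the separate, relaxed molecules of the two sides, right-hand side less left-hand side; in the zero-point-corrected energy each molecule's electronic energy is raised by the zero-point energy of its harmonic vibrations.

In electronic energy, -37.4 kcal/mol is computed as the reaction energy of the hydrogen member, -32.8 kcal/mol as that of the dimethoxyboryl member; the two differ by 4.6 kcal/mol, with the hydrogen member the lower.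

Taken in the zero-point-corrected energy, the reaction energy is -32.5 kcal/mol in the hydrogen member's case and -28.4 kcal/mol in the dimethoxyboryl member's; the difference comes to 4.1 kcal/mol, and the lower value belongs to the hydrogen member.

The dimethoxyboryl member's reaction energy less the hydrogen member's equals the energy of an exchange on paper, in which the dimethoxyboryl member's reaction runs forwards and the hydrogen member's backwards.

Between electronic energy and the zero-point-corrected energy the shifts in reaction energy are +4.9 kcal/mol for the hydrogen member, +4.4 kcal/mol for the dimethoxyboryl member: the difference goes from +4.6 kcal/mol to +4.1 kcal/mol, a change of 0.5 kcal/mol.

Within the class (550 counted pairs from 320 reactions), this change of the kind of energy shifts a reaction energy by 4.2 kcal/mol and the difference within a pair by 0.2 kcal/mol, median sizes; in eight pairs out of ten the difference changes by at most 0.6 kcal/mol; of 430 pairs with a lower member in electronic energy, that member is still the lower in the zero-point-corrected energy in 407, the other one in none, and the call is too close in 23; this pair was itself counted for the class.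

Looking ahead to the next pair of this class, no correction is applied: the difference in electronic energy is taken over in the zero-point-corrected energy, and eight times out of ten that misses by 0.6 kcal/mol or less; of the 430 ranked pairs the ranking survives in 407; single reaction energies are shifted at least twice as much, 4.2 kcal/mol against 0.2 kcal/mol in the median; whether the harmonic treatment is right in itself, these counts do not say.

This pair: a change of 0.5 kcal/mol in the difference, within the 0.6 kcal/mol that covers eight pairs in ten; the ranking is the same both times: the hydrogen member lies lower in electronic energy and in the zero-point-corrected energy.

How often such an estimate holds was counted on some computed cases of the class; for further cases it may hold less often.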